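A: Start with the groups on the drawn step, `COC(=O)C[C:9](=[CH2:1])[C:8](C(=O)OC)=[N+:3]=[N-:4]>>COC(=O)C[C:9]1=[C:8](C(=O)OC)[N:3]=[N:4][CH2:1]1`. C8 carries an ester group and the diazo unit, with N3 holding the formal positive charge and N4 the negative one. C9 carries a methylene group that bears a second ester group. C1 is a plain methylene end, joined to C9 by a double bond.

B: What kind of step is that?

A: As drawn, from left to right, this step is a 1,5-electrocyclisation of a vinyldiazo compound to a 3H-pyrazole.

B: Which bonds have to change?

A: C1-N4 forms. C9-C8 rises to a double bond, and C1-C9 and C8-N3 drop to single bonds. Nothing breaks as drawn. The product holds a five-membered ring.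

B: What would one expect from the structures alone?

A: The forecaster reasoned that the ester group on C8 should stabilise the diazo unit by conjugation and that this should raise the barrier. It reasoned that turning the chain into a shape ready for closure would add a further cost. The forecaster expected the forming bond to stay long at the transition state, with its formation trailing the reorganisation of the pi electrons.

B: So how far apart are the two ring-closing atoms at the transition state?

A: The optimised structure has C1-N4 measuring 2.15 Å at the transition state, against C1-N4 measuring 1.47 Å at the product end of the path. The blind forecast of 2.17 Å for C1-N4 at the transition state came out 0.02 Å too long, which counts as a hit.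

B: And how far have the bonds come by then?

A: The charges are IAO charges and the bond orders are of Wiberg's kind, in the IAO basis, at B3LYP-D3(BJ)/def2-SVP. C1-N4 has covered 42% of the way to its product bond order at the transition state. The saddle point carries a C1-N4 bond order of 0.46, a C9-C8 bond order of 1.34 and a C1-C9 bond order of 1.43. On the diazo side stands an N3-N4 bond order of 2.13. This is a central transition state. Along the path the bonds change in one stage.

B: How high is the climb?

A: Barriers are counted from the reactant at its lowest located minimum; unless something else is named they are given in enthalpy, in the gas phase, at ωB97M-V/def2-TZVP//B3LYP-D3(BJ)/def2-SVP. The calculation gives a 26.9 kcal/mol barrier in enthalpy above the reactant at its lowest located minimum at ωB97M-V/def2-TZVP//B3LYP-D3(BJ)/def2-SVP in the gas phase. The blind forecast of 24.0 kcal/mol for the barrier in enthalpy above the reactant at its lowest located minimum at ωB97M-V/def2-TZVP//B3LYP-D3(BJ)/def2-SVP in the gas phase came out 2.9 kcal/mol too low.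

B: Where does the step end?

A: It ends with a reaction energy in enthalpy between the separate, relaxed molecules of the two sides at ωB97M-V/def2-TZVP//B3LYP-D3(BJ)/def2-SVP in the gas phase that comes to -8.9 kcal/mol.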